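Put yourself in the forecaster's seat for a moment. The forecaster thought at once of a dimethylamino group that should slide from one carbon to the other across a carbon-nitrogen-carbon chain. You can read the frame of that off the drawing yourself. The starting molecule is `C[C:3](C)=[N:5][CH:7](C)[N:2](C)C` and it ends as `C[C:3](C)(/[N:5]=[CH:7]/C)[N:2](C)C`. N2 is bonded to C7 at the start and to C3 at the end. N5 stands between the two carbons throughout. The double bond is drawn between C3 and N5 on the left and between N5 and C7 on the right.

What would the saddle point look like? The forecaster pictured N2 bridging both carbons in a four-membered ring with N5 as the remaining corner. It reasoned that such a four-centre shift would lack a good orbital route. It thought that the lone pair on N2 could help somewhat, but that partial charges would be poorly supported with no medium around the molecule. The barrier was therefore expected to be high.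

And the geometry? The forecaster argued that the same nitrogen would be attached partly to two carbons of like character, so that both partial bonds should be stretched to a like degree. It judged that the product would be somewhat the less stable end, and it expected the forming bond to be a shade shorter than the breaking one. The forecaster concluded that the transition state would be central.

Now follow the calculation, starting with the geometry. The reacting atoms N2, C3, N5 and C7 form a ring of four atoms at the saddle point. How long is the new contact there? The optimised structure has an N2-C3 distance of 1.69 Å at the transition state, against an N2-C3 distance of 1.48 Å at the product end of the path. The blind forecast of 1.95 Å for N2-C3 at the transition state came out 0.26 Å too long. Turn next to the bond that is being given up. It begins with a C7-N2 distance of 1.47 Å at the reactant end of the path and shows a C7-N2 distance of 1.68 Å at the transition state. On this second distance, the forecast of 2.10 Å for C7-N2 came out 0.42 Å too long.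

How strongly is N2 attached on each side? A word on definitions is needed here: charges are IAO charges and bond orders are Wiberg bond orders in the IAO basis. At the saddle point you find a bond order of 0.73 for N2-C3 at the transition state and a bond order of 0.71 for C7-N2. The two bonds to N5 carry a bond order of 1.12 for C3-N5 and a bond order of 1.21 for C7-N5. Look also at the migrating nitrogen itself, which has -0.25 e on N2 at the reactant end of the path and -0.09 e on N2 at the transition state.

How far along is each change? N2-C3 has made 75% of its change in bond order, while C7-N2 has made 28% of its change in bond order. On average the two forming and breaking bonds stand at 51% of their change in bond order. As for where the saddle point lies on the path, the blind forecast that the transition state would be central holds: the transition state is central.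

That leaves the energy, and you need the convention before any value: energies are given in electronic energy at B3LYP-D3(BJ)/def2-SVP in the gas phase, unless something else is named, and a barrier is counted from the minimum at the reactant end of the path. Between its two ends the step has a 2.5 kcal/mol reaction energy in electronic energy between the minima at the two ends of the path at B3LYP-D3(BJ)/def2-SVP in the gas phase. How high is the climb? Single points on the same geometries yield a barrier of 50.7 kcal/mol in electronic energy above the minimum at the reactant end of the path at ωB97M-V/def2-TZVP//B3LYP-D3(BJ)/def2-SVP in the gas phase. A second functional returns a barrier of 51.2 kcal/mol in electronic energy above the minimum at the reactant end of the path at M06-2X/def2-TZVP//B3LYP-D3(BJ)/def2-SVP in the gas phase. The geometry's own method gives a barrier of 54.3 kcal/mol in electronic energy above the minimum at the reactant end of the path at B3LYP-D3(BJ)/def2-SVP in the gas phase. The blind forecast of 40.0 kcal/mol for the barrier in electronic energy above the minimum at the reactant end of the path at B3LYP-D3(BJ)/def2-SVP in the gas phase came out 14.3 kcal/mol too low.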